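Question: how does `C/[C:8]([C:3](=O)O)=[C:4](\N)[OH:1]` split into `CC#CN` and `O=C(O)O` in one step, what does the transition state look like, and how high is the barrier?

On seeing the structures, the forecaster thought of a carboxyl carbon that would have to move from one atom to another inside a small ring. As drawn, C3 is bonded to C8, C8 is doubly bonded to C4, and C4 carries the hydroxyl oxygen O1 and the amino group. In the step C3-O1 forms, C3-C8 breaks and C4-O1 breaks. The reacting atoms C8, C3, O1 and C4 form a ring of four atoms at the transition state. The forecaster reasoned that the orbital overlap at the migrating carbon would be poor in such a four-centre arrangement. It reasoned that this carbon would have to loosen a strong carbon-carbon bond while catching a lone pair of the oxygen. From this the forecaster expected a high barrier, one above that of the usual six-centre steps. Two groups were expected to ease the step somewhat. The forecaster argued that the amino group on C4 could support positive character there as O1 leaves. It thought that the attack of O1 on C3 would be like an addition to a carbonyl carbon, which should help the bond-forming part. The methyl group on C8 was expected to count for almost nothing. The forecaster judged that the bonds given up would be stronger than those won, so that the saddle point should lie late. It therefore pictured C3-C8 as substantially broken there and expected the new C3-O1 contact to be already fairly short.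

Now the optimised saddle point, beginning with the bond that forms. The structure has C3-O1 measuring 1.55 Å at the transition state, and the same bond ends as C3-O1 measuring 1.33 Å at the product end of the path. The blind forecast of 1.85 Å for C3-O1 at the transition state was 0.30 Å too long. The bond between the carboxyl carbon and the alkene carbon starts as C3-C8 measuring 1.43 Å at the reactant end of the path, and the saddle point has C3-C8 measuring 1.58 Å at the transition state. On this second distance, the forecast of 2.05 Å for C3-C8 was 0.47 Å too long. The third bond of the ring goes from C4-O1 measuring 1.32 Å at the reactant end of the path to C4-O1 measuring 2.12 Å at the transition state. The vibration that carries the molecule over the saddle has a single imaginary frequency of 380i cm-1, and of the stretching of the three forming and breaking bonds in the imaginary mode, C4-O1 makes up 73%.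

How far has each bond come? For what comes next, the bond orders are of Wiberg's kind, in the IAO basis and the charges are IAO charges, at B3LYP-D3(BJ)/def2-SVP. In these terms C3-O1 has made 63% of its change in bond order at the transition state, and C3-C8 has made 36% of its change in bond order. For the bond to the leaving oxygen, C4-O1 has made 81% of its change in bond order. The bond between the two alkene carbons appears as C4-C8 with a bond order of 1.90. On average the three forming and breaking bonds stand at 60% of their change in bond order. As to where the saddle point lies on the path, the blind forecast that the transition state would be late does not hold: the saddle point is central.

What remains is the height. A word on conventions: energies are given in electronic energy at ωB97M-V/def2-TZVP//B3LYP-D3(BJ)/def2-SVP in the gas phase, unless something else is named, and a barrier is counted from the minimum at the reactant end of the path. Between its two ends the path shows a 47.2 kcal/mol reaction energy in electronic energy between the minima at the two ends of the path at ωB97M-V/def2-TZVP//B3LYP-D3(BJ)/def2-SVP in the gas phase. Two other functionals come before the reference value: the calculation finds a barrier in electronic energy above the minimum at the reactant end of the path at B3LYP-D3(BJ)/def2-SVP in the gas phase that comes to 93.9 kcal/mol. Next stands a barrier in electronic energy above the minimum at the reactant end of the path at M06-2X/def2-TZVP//B3LYP-D3(BJ)/def2-SVP in the gas phase that comes to 91.8 kcal/mol. The reference value is a barrier in electronic energy above the minimum at the reactant end of the path at ωB97M-V/def2-TZVP//B3LYP-D3(BJ)/def2-SVP in the gas phase that comes to 89.2 kcal/mol. The blind forecast of 58.0 kcal/mol for the barrier in electronic energy above the minimum at the reactant end of the path at ωB97M-V/def2-TZVP//B3LYP-D3(BJ)/def2-SVP in the gas phase was 31.2 kcal/mol too low.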